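A: The forecaster's first thought on seeing `FC(F)(F)c1cccc([C:7](/[CH:4]=[CH:1]\[CH3:2])=[O:9])c1>>FC(F)(F)c1cccc(/[C:7](=[CH:4]/[CH:1]=[CH2:2])[OH:9])c1` was that a hydrogen should travel from the methyl carbon C2 to the carbonyl oxygen O9. The step drawn here, read from left to right, is a [1,5] sigmatropic shift of hydrogen from a methyl group, cis to the carbonyl group, to the oxygen of an enone or enal, giving a dienol.

B: Which bonds have to change in the drawing?

A: H2 is bonded to C2 on the left and to O9 on the right, and the chain between them runs C2, C1, C4, C7, O9. So H2-C2 breaks and H2-O9 forms. C1-C4 drops to a single bond, and C7-O9 drops to a single bond. C2-C1 rises to a double bond, and C4-C7 rises to a double bond.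

B: Does the aryl ring take part in that chain?

A: The ring is bonded to C7 and bears the trifluoromethyl group. Neither the ring nor that group has a bond that changes in the drawing.

B: What argument did the forecaster make for the height of the barrier?

A: The forecaster reasoned that the cost would come from a carbon-hydrogen bond that had to break, which it mistook for a strong, unactivated one, though that bond is allylic and so activated. It expected the cyclic array of the shift to repay that cost only in part. The forecaster also thought that the trifluoromethyl group would make O9 slightly less basic and raise the barrier a little.

B: Where would that put the transition state?

A: The forecaster judged the dienol to be less stable than the starting material, since a carbon-oxygen double bond would be traded for a carbon-carbon double bond and a hydroxyl group. It expected an uphill step and a late transition state. The forecaster pictured the carbon-hydrogen bond well stretched and the oxygen-hydrogen bond already fairly short.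

B: Take the geometry next. What kind of point does the calculation locate?

A: The optimised saddle point carries a single imaginary frequency of 1798i cm-1. Of the stretching of the two forming and breaking bonds in the imaginary mode, H2-O9 makes up 55%. Of the stretching of the two forming and breaking bonds in the imaginary mode, H2-C2 makes up 45%.

B: And the bond that breaks?

A: The path opens with H2-C2 measuring 1.11 Å at the reactant end of the path. The optimised structure then has H2-C2 measuring 1.39 Å at the transition state. The forecast of 1.38 Å for H2-C2 turned out 0.01 Å too short, which counts as a hit.

B: Now the oxygen side of the hydrogen.

A: Here the calculation locates H2-O9 measuring 1.25 Å. As for the new bond, the forecast of 1.24 Å for H2-O9 turned out 0.01 Å too short, which counts as a hit. The path closes on H2-O9 measuring 0.97 Å at the product end of the path.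

B: How high is the climb to that structure?

A: What follows is free energy (low modes after Grimme, 1 M) at ωB97M-V/def2-TZVP on geometries from B3LYP-D3(BJ)/def2-SVP in the gas phase, with each barrier counted from the minimum at the reactant end of the path, wherever nothing else is named. With the saddle point and the minima on both sides kept as optimised at B3LYP-D3(BJ)/def2-SVP, the barrier in free energy (low modes after Grimme, 1 M) above the minimum at the reactant end of the path in the gas phase comes to 25.3 kcal/mol at B3LYP-D3(BJ)/def2-SVP, 26.5 kcal/mol at B3LYP-D3(BJ)/def2-TZVP, 24.1 kcal/mol at PBE0-D3(BJ)/def2-TZVP, 28.6 kcal/mol at ωB97X-D/def2-TZVP and 28.4 kcal/mol at ωB97M-V/def2-TZVP. The blind forecast of 34.0 kcal/mol for the barrier in free energy (low modes after Grimme, 1 M) above the minimum at the reactant end of the path at ωB97M-V/def2-TZVP//B3LYP-D3(BJ)/def2-SVP in the gas phase turned out 5.6 kcal/mol too high.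

B: And the dienol against the starting material?

A: The whole step comes to a 10.7 kcal/mol reaction energy in free energy (low modes after Grimme, 1 M) between the minima at the two ends of the path at ωB97M-V/def2-TZVP//B3LYP-D3(BJ)/def2-SVP in the gas phase.

B: Does a continuum medium alter the climb?

A: Going from the gas phase to the SMD (solvation model based on density) continuum model of acetonitrile at B3LYP-D3(BJ)/def2-SVP, in electronic energy, moves the barrier, counted from the reactant at its lowest located minimum, by 0.9 kcal/mol: the two values count as about the same. Going from the gas phase to the SMD (solvation model based on density) continuum model of toluene at B3LYP-D3(BJ)/def2-SVP, in electronic energy, moves the barrier, counted from the reactant at its lowest located minimum, by 0.5 kcal/mol: the two values count as about the same.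

B: Back to the structure, then. What happens to the charge on the travelling hydrogen?

A: By bond order is meant the Wiberg bond order in the IAO basis, by charge the IAO charge, at B3LYP-D3(BJ)/def2-SVP. H2 goes from a charge of 0.15 e on H2 at the reactant end of the path to a charge of 0.27 e on H2 at the transition state. Its partner C2 goes from a charge of -0.40 e on C2 at the reactant end of the path to a charge of -0.45 e on C2 at the transition state.

B: What do the bond orders look like at the saddle point?

A: Around the hydrogen the calculation has a bond order of 0.42 for H2-O9 and a bond order of 0.43 for H2-C2. Along the chain stand a bond order of 1.39 for C2-C1 and a bond order of 1.44 for C1-C4. The remaining pair is a bond order of 1.34 for C4-C7 and a bond order of 1.39 for C7-O9. Along the path the bonds change in one stage.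

B: How far has each bond to hydrogen come, then?

A: H2-O9 has covered 51% of the way to its product bond order at the transition state. H2-C2 has covered 55% of the way to its product bond order. The two forming and breaking bonds have made 53% of their change in bond order on average. Concerning the position of the saddle point on the path, the blind forecast that the transition state would be late does not hold: the transition state is central.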